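Two groups sit on the reacting atoms of the reactant `CC(=O)OCc1ccccc1-[c:8]1[n:5][n:2][n:9](C)[n:7]1`: a methyl group on N9 and a substituted benzene ring on C8. That benzene ring carries, on the carbon next to the one bonded to C8, a methylene group whose oxygen belongs to an acetate ester. The reaction as drawn is `CC(=O)OCc1ccccc1-[c:8]1[n:5][n:2][n:9](C)[n:7]1>>CC(=O)OCc1ccccc1[C:8]#[N+:7][N-:9]C.[N:5]#[N:2]`. As drawn, from left to right, this step is a loss of dinitrogen from a 2,5-disubstituted tetrazole to a nitrile imine.

The tetrazole is a five-membered ring of four nitrogen atoms and one carbon atom. Read round from the carbon, its atoms run C8, N5, N2, N9, N7 and back to C8. Of these atoms, C8 and N9 bear substituents, while N5, N2 and N7 bear none. N7 stands between the two substituted atoms, and N5 and N2 are the adjacent pair on the other side of the ring. Two bonds break in this step: C8-N5 breaks, and N9-N2 breaks. These are the two ring bonds that tie the pair N5 and N2 to the remaining ring atoms. That pair leaves as the second product, `[N:5]#[N:2]`, in which N2-N5 is drawn as a triple bond. The atoms C8, N7 and N9 stay linked as an open chain in the product `CC(=O)OCc1ccccc1[C:8]#[N+:7][N-:9]C`. In that chain C8-N7 is drawn as a triple bond, with a formal positive charge on N7 and a formal negative charge on N9. The benzene ring stays on C8 and the methyl group stays on N9. The methylene group and the acetate ester are drawn alike on both sides of the reaction, on the neighbouring carbon of the benzene ring. Every bond that changes lies inside the tetrazole ring of the reactant. The reactant is a single neutral molecule, and both products are neutral overall.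

Energies are electronic, at B3LYP-D3(BJ)/def2-SVP in the gas phase, counted from the minimum at the reactant end of the path; how far a bond has come means the share made of its change in Wiberg bond order between the path's two ends. This step's barrier is 40.7 kcal/mol and its reaction energy +20.3 kcal/mol. At the saddle point C8-N5 measures 1.79 Å (bond order 0.53) and N9-N2 measures 2.16 Å (bond order 0.34). On the mean the two breaking bonds have come 68% of their way at the saddle point; the 215 steps of its class computed alike show a median of 68%, eight of ten between 67% and 70%: this step lies at that median. Of these steps the half with a reaction energy of +18.9 kcal/mol or under has its saddle points at a median of 68%, the other half at 68%: within a point of each other: in this class the two halves do not part; this step is of the more uphill half. The 116 classes computed alike, cut in three by their median reaction energies: in the most downhill third (-107.7 kcal/mol to -31.9 kcal/mol) the classes' saddle points lie at a median of 27%, in the middle third at 40%, in the third at the uphill end (-6.0 kcal/mol to +37.8 kcal/mol) at 51%; this step's class, at +18.9 kcal/mol, is of the last third; for related steps textbooks know this direction, the more downhill the earlier the saddle point, as the Hammond postulate. In this step's class the bonds have come within 2 points of the class's median in eight of ten or more of the steps: so much to allow for on a next step of the class.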